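`C[C:6]#[C:2]C.CCO[BH:8]OCC`

How far along its path does the saddle point of this step lie, and where does that place it among the other steps of its class?

Let us start at the reactant end of the path, where every bond is still as drawn in the two starting molecules. One of them is a short alkyne: a chain of four carbons whose two inner atoms, C6 and C2, are joined by a triple bond. Each of those two atoms carries one methyl group and nothing else. The other molecule is diethoxyborane, in which the boron atom B8 carries three groups: two ethoxy groups, each attached through its oxygen, and the hydrogen H8. With the reacting atoms labelled, the reaction runs `C[C:6]#[C:2]C.CCO[BH:8]OCC>>CCO[B:8](OCC)/[C:6](C)=[CH:2]/C`.

As drawn, from left to right, this step is a hydroboration of an alkyne by a free monomeric borane, boron and hydrogen adding to one side over four centres.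

Now let us go through the step atom by atom. Read the left side of the arrow and list what boron is bonded to: two oxygens and H8. Read the right side and list again: two oxygens and C6. The former H8 now stands on C2. Two bonds form in this step, C6-B8 and C2-H8, and one breaks, B8-H8. The link between C6 and C2 is drawn triple on the left of the arrow and double on the right, and the chain of four carbons stays in one piece.

Next, look at what each reacting atom bears at the product end. C6 carries its methyl group and the boron atom, with both ethoxy groups still in place on B8. C2 carries its methyl group and the former H8. The two alkyne carbons bear the same group in the plain structure, and the labels alone tell them apart: C6 is the carbon that takes boron, and C2 is the carbon that takes hydrogen. On the drawn double bond of the product, B8 and H8 stand on the same side, and the two methyl groups stand together on the other side.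

How far a bond has come means the share that it has made of its change in Wiberg bond order between the path's two ends; energies are electronic, at B3LYP-D3(BJ)/def2-SVP, in the gas phase, counted from the complex of the two partners. 37.3 kcal/mol up to the saddle point, -36.0 kcal/mol from end to end of the path. The saddle point has C6-B8 at 1.75 Å (bond order 0.57), C2-H8 at 1.72 Å (bond order 0.18) and B8-H8 at 1.27 Å (bond order 0.68). 35%: so far, on the mean, the three forming and breaking bonds have come at the saddle point; over 92 steps of the class, computed alike, the median is 28%, and the middle eight tenths run from 21% to 34%: this step lies at the upper edge of that span, within a point of its end. Up to a reaction energy of -48.9 kcal/mol, their median, these steps make up the more downhill half, with saddle points at a median of 26%; the other half at 29%: 3 points apart, the more downhill half the less far along, but step by step the tie is weak (a correlation of +0.27 between reaction energy and progress; under +0.50): in this class the two halves do not part clearly; this step is of the less downhill half. Beside two other classes computed alike, from the most downhill on, each with its median reaction energy and the median of how far the bonds have come at its saddle points: this step's class, 92 steps: -48.9 kcal/mol, 28%; a hetero-Diels-Alder reaction of a diene with a heterodienophile, 617 steps: -15.4 kcal/mol, 43%; an ester pyrolysis (syn elimination of an acid from a carboxylic or carbonic ester), 220 steps: +8.8 kcal/mol, 53%. Eight of ten or more of the steps of this step's class keep within 7 points of its median; allow for as much on a next step of the class.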